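`[BH3-:8][NH3+:4].Fc1ccc(C[CH:3]=[O:7])cc1`

H4-O7 has to form and H4-N4 has to break, which moves H4 from nitrogen to oxygen; H8-C3 has to form and B8-H8 has to break, which moves H8 from boron to carbon; and C3-O7 drops to a single bond in the same step. In plain terms, an aldehyde is reduced to an alcohol, and ammonia borane gives up one hydrogen from boron and one from nitrogen. Two molecules go in and two come out.

The reducing agent is ammonia borane, `[BH3-:8][NH3+:4]`, drawn with a negative formal charge on boron, B8, and a positive formal charge on nitrogen, N4. These two atoms are joined directly, and each carries three hydrogens. H8 is one of the three on B8, and H4 is one of the three on N4.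

The other reactant is the aldehyde `[O:7]=[CH:3]Cc1ccc(F)cc1`. Its carbonyl carbon is C3 and its carbonyl oxygen is O7. C3 carries one hydrogen and a methylene group. That methylene group links C3 to a six-membered benzene ring, and the ring bears a fluorine atom para to the methylene group.

The boron product is the aminoborane `[BH2:8][NH2:4]`. B8 keeps two hydrogens, N4 keeps two, the two atoms stay joined, and the formal charges are gone. The organic product is the primary alcohol `[OH:7][CH2:3]Cc1ccc(F)cc1`. C3 now carries two hydrogens, the former H8 and the one it had as the aldehyde carbon, and it stays attached to the methylene group. O7 is now a hydroxyl oxygen carrying the former H4. The methylene group and the fluorinated ring come through as they went in, and the ring now has a two-carbon side chain ending in the hydroxyl group, with the fluorine para to that chain.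

For this reaction's class there is a card, counted over 43 reactions that we computed ourselves; as drawn, each is a transfer of two hydrogens from an amine borane to a carbonyl group, and each has a path that joins its two ends; all of them pair ammonia borane or an amine borane with an aliphatic aldehyde. A barrier counts from the separated molecules; all energies are electronic, at ωB97M-V/def2-TZVP//B3LYP-D3(BJ)/def2-SVP in the gas phase. The card's median barrier is 2.9 kcal/mol, and eight of ten of its barriers lie between 0.8 kcal/mol and 5.4 kcal/mol. Tried on its own members, each left out in turn, the median of the others misses the calculated barrier by 1.8 kcal/mol on the mean; 65% of these estimates lie within two kcal/mol. This reaction's own estimate, made without it, is 3.2 kcal/mol. The barrier from the calculation itself is 1.4 kcal/mol. Among the card's barriers this one lies inside the span that holds eight of ten. The estimate came out 1.8 kcal/mol too high, a miss about as large as the card's mean error of 1.8 kcal/mol. At the saddle point, H4-O7: between 1.33 Å and 1.41 Å in eight of ten of the card's reactions, 1.38 Å by the card's estimate, 1.37 Å in the calculation; H8-C3: between 1.36 Å and 1.42 Å in eight of ten of the card's reactions, 1.40 Å by the card's estimate, 1.37 Å in the calculation; H4-N4: between 1.13 Å and 1.16 Å in eight of ten of the card's reactions, 1.14 Å by the card's estimate, 1.15 Å in the calculation; B8-H8: between 1.35 Å and 1.38 Å in eight of ten of the card's reactions, 1.37 Å by the card's estimate, 1.38 Å in the calculation. The saddle point is early, judged by how far the bond changes have come.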